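Which groups sit at the reacting atoms? The reaction as drawn is `C=[CH:3][C:7](N)=O.N[OH:4]>>N[O:4][C:7](N)=O.C=[CH2:3]`.

In this step a carbon-hydrogen bond forms, a carbon-oxygen bond forms, a carbon-carbon bond breaks and a hydrogen-oxygen bond breaks; the steps of its class, steps that start from two molecules, taken from a public data set and computed anew, all share this pattern of bonds between the same elements. Of a structure only the changing bonds, and which of them have an atom in common, decide on membership; 10 non-hydrogen atoms is the largest member's size.

What does each molecule bring? One is acrylamide, `C=[CH:3][C:7](N)=O`. C7 is a carbonyl carbon that bears a doubly bonded oxygen and an amino group, and it is joined to C3. C3 is the inner carbon of a vinyl group, doubly bonded to a methylene end and bearing one hydrogen of its own. The partner is hydroxylamine, `N[OH:4]`, where O4 carries an amino group on one side and H4 on the other. Neither molecule carries a formal charge as drawn, and neither holds a ring.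

Which bonds change between these atoms? C7-C3 breaks, which parts the vinyl group from the carbonyl carbon, and O4-H4 breaks, which parts hydroxylamine from its hydrogen. C3-H4 forms on the vinyl carbon, and C7-O4 forms on the carbonyl carbon. At the saddle point C3, C7, O4 and H4 form a ring of four atoms.

What is new in the products? C7 now bears O4, which gives `N[O:4][C:7](N)=O`. C3 now bears the former H4, which gives ethene, `C=C`.

One level throughout, B3LYP-D3(BJ)/def2-SVP, geometries and harmonic frequencies included; 298.15 K, ideal gases at 1 atm each; in this class two molecules meet at the saddle point; each barrier is taken from the separated molecules. To reach a free energy of activation the electronic barrier is corrected for zero-point energy, for thermal enthalpy and, through minus the temperature times its change, for entropy. +9.0 kcal/mol: that is the correction of this step, whose barrier is 62.4 kcal/mol in electronic energy and 71.4 kcal/mol in free energy. Two molecules become one unit at the saddle point, so free motion turns into vibration: the entropy term alone comes to +12.5 kcal/mol. 66 of this class's steps give a median correction of +7.8 kcal/mol; their middle four fifths span +6.5 kcal/mol to +9.8 kcal/mol; the step told here lies inside that range. An estimate for a further step of the class: its electronic barrier and 7.8 kcal/mol on top, give or take 2.0 kcal/mol; at least four counted steps in five bear that out. Here: 70.2 kcal/mol by the sum, 71.4 kcal/mol by the calculation: 1.2 kcal/mol apart, inside the margin. This step's electronic barrier is better taken from ωB97M-V/def2-TZVP, which on the same geometries gives 73.4 kcal/mol.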